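A: Here is the step as drawn: `n1c2c(c(cc1)-n1nnc([CH:5]=[O:9])c1)ccc(c2)Cl.[C:10]([OH:2])([C@@H]1CCC[N:3]1/[CH:8]=[CH:1]/C)=O>>n1nc(cn1-c1ccnc2c1ccc(Cl)c2)[C@H:5]([C@@H:1](C)/[CH:8]=[N+:3]1\[C@@H](CCC1)[C:10](=O)[O-:2])[OH:9]`.

A: In kind, the step is an addition of a proline enamine to an aldehyde.

A: The forecaster reasoned that C1 of the enamine would attack the aldehyde carbon C5 and that the carboxylic acid would deliver H2 to O9.

B: Which bonds have to change?

A: As drawn, C5-C1 forms, O9-H2 forms and H2-O2 breaks. C8-C1 and O9-C5 become single, and N3-C8 turns into a double bond.

B: What did the forecaster make of the height of the climb?

A: The triazole ring on C5 was thought to make the aldehyde a better electrophile than a simple alkyl aldehyde. The forecaster expected that ring to bring the barrier down.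

B: And what would pull the other way?

A: The forecaster argued that the product would carry separated charges in the gas phase with nothing to stabilize them. It reasoned that the step would not be strongly downhill and that this would keep the barrier from being very small. It also assumed that proton motion would have a low intrinsic cost and would be coupled to the formation of C5-C1.

B: Where would H2 sit at the transition state?

A: The forecaster reasoned that O9 would become strongly basic as C5-C1 forms and that the transfer would be advanced but incomplete. It expected H2 near the middle of the two oxygens and slightly closer to O2.

B: Now for the calculation. What stands behind its numbers?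

A: The source of both geometries and energies is OrbMol v2 (a neural network potential).

A: Counting starts at the two partners' complex, in gas-phase electronic energy.

B: How high is the climb?

A: The calculation shows a barrier that comes to 14.9 kcal/mol. The blind guess of 11.0 kcal/mol for the barrier came out 3.9 kcal/mol too low. The barrier starts from a single conformer and arrangement of the partners, and a lower one may exist.

B: And the step as a whole?

A: For the whole step there is a reaction energy of -5.6 kcal/mol from start to end of the path.

B: What about the new carbon-carbon bond?

A: The product has a C5-C1 distance of 1.56 Å at the path's end, and the computed saddle point shows C5-C1 measuring 1.99 Å at the saddle.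

B: How do the bonds around it look at that saddle point?

A: The Wiberg bond orders stem from GFN2-xTB. The computed structure shows a C5-C1 bond order of 0.40 in the transition state, beside a C8-C1 bond order of 1.38 and an N3-C8 bond order of 1.39.

B: And the two carbon-oxygen bonds that carry the change at the oxygens?

A: Those bonds show an O9-C5 bond order of 1.44 and an O2-C10 bond order of 1.25.

B: That leaves the two bonds to H2. What are their orders?

A: The same structure has an O9-H2 bond order of 0.16 and an H2-O2 bond order of 0.68.

B: Take O9-H2 in ångström.

A: The product has O9-H2 of length 0.99 Å at the path's end, and the saddle point has O9-H2 of length 1.47 Å in the transition state. The guess of 1.27 Å for O9-H2 proved 0.20 Å too short.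

B: And H2-O2?

A: The reactant side has an H2-O2 separation of 0.98 Å in the path's first minimum, and the saddle point has H2-O2 measuring 1.03 Å at the transition state. The forecast of 1.17 Å for H2-O2 turned out 0.14 Å too long. The potential mimics ωB97M-V in def2-TZVPD. The energy of the saddle point was lowered by three tenths of a kcal/mol, to agree with DFT on like steps. Zero-point energy is not part of the electronic energies, while a hydrogen moves in this step.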